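Which bonds change in the step `CO[C:6](=O)[C@:2]1(C)[CH:1]=[CH:8][CH:3]=[C:5]1C(F)(F)F>>CO[C:6](=O)[C@:5]1(C(F)(F)F)[C:2](C)=[CH:1][CH:8]=[CH:3]1`, and how high is its barrier?

The bond to be made is C6-C5 and the bond to be broken is C6-C2. The step drawn here, read from left to right, is a [1,5]-sigmatropic shift of an acyl group around a cyclopentadiene ring.

The reactant is a cyclopentadiene whose five-membered carbon ring runs through C2, C1, C8, C3 and C5. C2 is the one saturated ring carbon. It bears a methyl group and the methyl ester group, which is attached through its carbonyl carbon, C6. The two ring double bonds are C8-C1 and C5-C3. C5 bears the trifluoromethyl group, and C1, C8 and C3 bear one hydrogen each. C2 and C5 are direct neighbours in the ring, and the bond joining them is single on both sides of the reaction. The reacting carbon of the ester group is C6 alone: its carbonyl oxygen and its methoxy oxygen stay in place on it, and the group travels whole from one ring carbon to the next.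

Four ring bonds change in the same step. C2-C1 rises to a double bond and C3-C8 rises to a double bond, whereas C8-C1 drops to a single bond and C5-C3 drops to a single bond.

In the product, `CO[C:6](=O)[C@@:5]1(C(F)(F)F)[CH:3]=[CH:8][CH:1]=[C:2]1C`, the saturated ring carbon is C5, which now bears both the trifluoromethyl group and the ester group, and C2 is a ring alkene carbon with its methyl group. The stereocentre of the reactant is C2; that of the product is C5.

Barriers from the reactant at its lowest located minimum, in electronic energy, in the gas phase, on geometries optimised at B3LYP-D3(BJ)/def2-SVP. Between B3LYP/def2-SVP and B3LYP-D3(BJ)/def2-SVP this step's barrier moves by +0.1 kcal/mol: from 33.0 kcal/mol to 33.1 kcal/mol. In its class, 60 steps computed alike, the same change comes to +0.3 kcal/mol in the median and to between -0.4 kcal/mol and +1.2 kcal/mol in eight of ten: this step lies inside that span. A small median move, +0.3 kcal/mol: on a next step of this class computed alike allow for 0.9 kcal/mol around the barrier at B3LYP/def2-SVP with the median added: so near the sum came to the barrier at B3LYP-D3(BJ)/def2-SVP in eight of ten or more of these steps. For this step the sum is 33.3 kcal/mol and the barrier at B3LYP-D3(BJ)/def2-SVP 33.1 kcal/mol: 0.2 kcal/mol apart, within the allowance.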